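Read from the drawn structures, the diene `[CH2:8]=[CH:4]/[CH:7]=[CH:3]/[N+](=O)[O-]` carries a nitro group on C3, one terminus of its four-carbon chain, while the other terminus, C8, is an unsubstituted methylene end. In the alkene partner `O=C/[CH:5]=[CH:9]/C(F)(F)F`, C5 bears the formyl group and C9 the trifluoromethyl group. With labels the step is `O=[N+]([O-])/[CH:3]=[CH:7]/[CH:4]=[CH2:8].O=C/[CH:5]=[CH:9]/C(F)(F)F>>O=C[C@@H:5]1[CH2:8][CH:4]=[CH:7][C@@H:3]([N+](=O)[O-])[C@H:9]1C(F)(F)F`. Two bonds form: C8-C5 is a new bond, and C3-C9 is a new bond. C8-C4, C7-C3 and C5-C9 each drop to a single bond, and C4-C7 rises to a double bond. The nitro-bearing carbon is thus joined to the trifluoromethyl-bearing carbon, and the product `O=C[C@@H]1CC=C[C@@H]([N+](=O)[O-])[C@H]1C(F)(F)F` is a cyclohexene with three neighbouring substituted carbons. At the saddle point the reacting atoms form a ring of six atoms, the diene is s-cis, and the approach is exo.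

The saddle point and the minima on both sides were optimised at B3LYP-D3(BJ)/def2-SVP; every other level enters as a single point on those structures. How high is the barrier at the geometry's own level, and what does each of the other levels return for it? One convention comes beforehand: unless something else is named, an energy here is an electronic energy at B3LYP-D3(BJ)/def2-SVP in the gas phase, and a barrier is counted from the separated molecules.

On that footing the calculation finds a barrier of 9.7 kcal/mol in electronic energy above the separated molecules at B3LYP-D3(BJ)/def2-SVP in the gas phase, beside a reaction energy of -44.0 kcal/mol in electronic energy between the separate, relaxed molecules of the two sides at B3LYP-D3(BJ)/def2-SVP in the gas phase. With the dispersion term left out, the same structures give a barrier of 21.4 kcal/mol in electronic energy above the separated molecules at B3LYP/def2-SVP//B3LYP-D3(BJ)/def2-SVP in the gas phase. Stated as a contribution, at B3LYP-D3(BJ)/def2-SVP, in electronic energy, the D3(BJ) dispersion term lowers the barrier, counted from the separated molecules, by 11.8 kcal/mol.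

What does the other functional give in the same basis set? The single points yield a barrier of 13.6 kcal/mol in electronic energy above the separated molecules at ωB97X-D/def2-SVP//B3LYP-D3(BJ)/def2-SVP in the gas phase, with a reaction energy of -52.2 kcal/mol in electronic energy between the separate, relaxed molecules of the two sides at ωB97X-D/def2-SVP//B3LYP-D3(BJ)/def2-SVP in the gas phase. Against the geometry's own level, in electronic energy in the gas phase, the change from B3LYP-D3(BJ)/def2-SVP to ωB97X-D/def2-SVP//B3LYP-D3(BJ)/def2-SVP raises the barrier, counted from the separated molecules, by 3.9 kcal/mol.

And in the triple-zeta basis set? Here the computed values are a barrier of 20.1 kcal/mol in electronic energy above the separated molecules at ωB97X-D/def2-TZVP//B3LYP-D3(BJ)/def2-SVP in the gas phase and a reaction energy of -41.5 kcal/mol in electronic energy between the separate, relaxed molecules of the two sides at ωB97X-D/def2-TZVP//B3LYP-D3(BJ)/def2-SVP in the gas phase. Set against the level of the optimisation, in electronic energy in the gas phase, the change from B3LYP-D3(BJ)/def2-SVP to ωB97X-D/def2-TZVP//B3LYP-D3(BJ)/def2-SVP raises the barrier, counted from the separated molecules, by 10.4 kcal/mol.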